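Does the barrier for losing nitrogen from this bicyclic compound depend on the level of theory, and by how much?

Let us begin with the drawing, `CC[C@H]1[C@H](C)[C@@H:1]2[N:9]=[N:3][C@@:2]1(C)[N:5]=[N:7]2`. The two bridgehead carbons are C1 and C2. C1 carries a hydrogen and C2 carries a methyl group. The ring carbon next to C1 bears a methyl group, and the ring carbon next to C2 bears an ethyl group. Three bridges link the bridgeheads: that pair of substituted carbons, the nitrogen pair N9 and N3, and the nitrogen pair N5 and N7. Each nitrogen pair is drawn with a double bond. Every ring of the drawn molecule has six atoms.

Now look at the products and work out what has to change. C2-N5 breaks and N7-C1 breaks, and N5 and N7 leave as a molecule of nitrogen, `[N:7]#[N:5]`, with N5-N7 rising to a triple bond. In the remaining six-membered ring, `CC[C@@H]1[C:2](C)=[N:3][N:9]=[CH:1][C@H]1C`, C2-N3 rises to a double bond, C1-N9 rises to a double bond, and N9-N3 drops to a single bond.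

The saddle point of this step and the minima on both sides were optimised at B3LYP-D3(BJ)/def2-SVP in the gas phase. Every other level here is a single point on those geometries. That leaves three open questions. What does each other level do to the barrier? How high is the barrier at each level? What reaction energy does each level give?

We need one convention before any number: unless something else is named, an energy here is an electronic energy at B3LYP-D3(BJ)/def2-SVP in the gas phase, and a barrier is counted from the reactant at its lowest located minimum.

Start with the shifts, and with the dispersion term. At B3LYP-D3(BJ)/def2-SVP, in electronic energy, the D3(BJ) dispersion term moves the barrier, counted from the reactant at its lowest located minimum, by 0.3 kcal/mol, which counts as about the same. What does M06-2X/6-311+G(d,p) do to this barrier? Set against B3LYP-D3(BJ)/def2-SVP, M06-2X/6-311+G(d,p)//B3LYP-D3(BJ)/def2-SVP raises the barrier, counted from the reactant at its lowest located minimum, by 1.7 kcal/mol, both in electronic energy in the gas phase. And what does PBE0-D3(BJ)/def2-SVP do? Set against B3LYP-D3(BJ)/def2-SVP, PBE0-D3(BJ)/def2-SVP//B3LYP-D3(BJ)/def2-SVP raises the barrier, counted from the reactant at its lowest located minimum, by 3.6 kcal/mol, both in electronic energy in the gas phase. One more level remains. Set against B3LYP-D3(BJ)/def2-SVP, ωB97M-V/def2-TZVP//B3LYP-D3(BJ)/def2-SVP raises the barrier, counted from the reactant at its lowest located minimum, by 2.9 kcal/mol, both in electronic energy in the gas phase.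

Those are differences between levels. What are the barriers themselves, taken in the same order? Keeping the structures of the saddle point and of the minima on both sides as B3LYP-D3(BJ)/def2-SVP gave them, the barrier in electronic energy above the reactant at its lowest located minimum in the gas phase is 10.2 kcal/mol at B3LYP-D3(BJ)/def2-SVP, 10.0 kcal/mol at B3LYP/def2-SVP, 12.0 kcal/mol at M06-2X/6-311+G(d,p), 13.8 kcal/mol at PBE0-D3(BJ)/def2-SVP and 13.1 kcal/mol at ωB97M-V/def2-TZVP.

Now for the whole step, from the bicyclic compound to the six-membered ring and the free nitrogen molecule. What does each level give for it? For the geometry's own level, the calculation finds a reaction energy in electronic energy between the separate, relaxed molecules of the two sides at B3LYP-D3(BJ)/def2-SVP in the gas phase that comes to -31.4 kcal/mol. Beside it stands a reaction energy in electronic energy between the separate, relaxed molecules of the two sides at B3LYP/def2-SVP//B3LYP-D3(BJ)/def2-SVP in the gas phase that comes to -37.0 kcal/mol. Next in the same order comes a reaction energy in electronic energy between the separate, relaxed molecules of the two sides at M06-2X/6-311+G(d,p)//B3LYP-D3(BJ)/def2-SVP in the gas phase that comes to -34.8 kcal/mol. After that stands a reaction energy in electronic energy between the separate, relaxed molecules of the two sides at PBE0-D3(BJ)/def2-SVP//B3LYP-D3(BJ)/def2-SVP in the gas phase that comes to -23.4 kcal/mol. The last of the five is a reaction energy in electronic energy between the separate, relaxed molecules of the two sides at ωB97M-V/def2-TZVP//B3LYP-D3(BJ)/def2-SVP in the gas phase that comes to -34.8 kcal/mol.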